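`COC(=O)[C:3]1=[C:8](c2cccc(F)c2)[O:7][C:5](=[O:9])[C:10]1=[O:6]`

Look at the drawing with me, and begin with what sits where. You have a ring of five atoms, C3, C8, O7, C5 and C10: four carbons and one oxygen. C3 carries the methyl ester group, and C8, next to it, carries a phenyl ring with fluorine in the meta position. C3 and C8 share the ring's carbon-carbon double bond. Go on round the ring from C8 and you meet O7, then C5 with its carbonyl oxygen O9, then C10 with its carbonyl oxygen O6, and C10 closes back onto C3. Two carbonyl carbons therefore stand side by side in the ring.

Now the whole reaction as drawn: `COC(=O)[C:3]1=[C:8](c2cccc(F)c2)[O:7][C:5](=[O:9])[C:10]1=[O:6]>>COC(=O)[C:3]([C:8](c1cccc(F)c1)=[O:7])=[C:10]=[O:6].[C-:5]#[O+:9]`.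

What has become of C5? It leaves with O9 and nothing else, as carbon monoxide, and you need two breaks for that: O7-C5 breaks and C5-C10 breaks. C5-O9 rises to a triple bond. What remains is an open chain. Where does O7 end up? It stays on C8 alone, and O7-C8 rises to a double bond, which gives you a ketone beside the fluorophenyl ring. C3-C8 drops to a single bond. And C10? It now holds C3 and O6, and C10-C3 rises to a double bond, so C3, C10 and O6 make up a ketene. C10-O6 is drawn double on both sides. The ester group and the fluorophenyl ring stay on their carbons as drawn. All of this belongs to one step, with one saddle point between the ring and the two products. How high is that pass?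

Each number in a solvent rests on single points at the gas-phase geometries, in electronic energy at B3LYP-D3(BJ)/def2-SVP, and is set against the gas phase; the barrier is counted from the minimum at the reactant end of the path; up to 0.5 kcal/mol counts as about the same.

For this loss of carbon monoxide from the ring, the calculation finds a barrier of 30.7 kcal/mol in the gas phase.

In the conductor-like model acetonitrile raises the barrier by 1.8 kcal/mol and toluene raises it by 0.9 kcal/mol.

In SMD acetonitrile raises the barrier by 2.7 kcal/mol and toluene raises it by 1.9 kcal/mol.

The two continuum models part most for toluene: SMD gives a barrier 1.0 kcal/mol higher than the conductor-like model.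

By charge is meant the IAO charge.

The labelled atoms are the ring atoms C3, C8, O7, C5 and C10 and the carbonyl oxygens O9 and O6: O7-C5 breaks, C5-C10 breaks, O7-C8 rises to a double bond, C10-C3 rises to a double bond, C5-O9 rises to a triple bond and C3-C8 drops to a single bond.

Signs aside, the labelled atoms bear about as much charge at the transition state as at the reactant end of the path.

Take 100 steps computed alike whose labelled atoms bear about as much charge, signs aside, at the transition state: acetonitrile in the conductor-like model lowers the barrier in 46 of them, leaves it about the same in 36 and raises it in 18; this step is among the 18 with the higher barrier; in SMD acetonitrile raises this step's barrier.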